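Notes to self on the fragmentation of `N[CH2:4][C@H:8](N)[CH:6]=O`. On seeing the structures, the forecaster thought of a hydrogen shift locked into a four-membered ring. What can be read off the drawing: H4 sits on C4, C4 is bonded to C8, and C8 carries the aldehyde carbon C6. The labelled reaction is `N[CH2:4][C@H:8](N)[CH:6]=O>>N/[CH:4]=[CH:8]/N.O=[CH2:6]`. C6-H4 forms, C4-H4 breaks, C8-C6 breaks, and the two products are the diaminoethene `N/[CH:4]=[CH:8]/N` and formaldehyde `C=O`. Both C4 and C8 bear an amino group.

The forecaster reasoned that a four-centre shift tied to carbon-carbon cleavage should be geometrically and orbitally unfavourable, so that the climb should be a costly one. It reasoned that the amino group on C4 could support electron deficiency there as H4 leaves with hydridic character toward C6. The amino group on C8 was mistakenly expected to take up the electron excess that would build as the aldehyde carbon departs, though an amino group is a lone-pair donor, not a π acceptor. The forecaster argued that both effects should bring the barrier down, but that they could not cancel the cost of the ring, and it guessed its barrier on that balance.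

For the geometry, the forecaster pictured H4 roughly midway between C4 and C6, with the bond from C4 to H4 expected to be clearly stretched. The carbon-carbon bond to the aldehyde carbon was expected to be stretched strongly too, on its way to cleavage alongside the hydrogen transfer. With all the changes under way side by side, the forecaster judged that the transition state would be central.

Now the calculation, geometry before energy. The four reacting atoms do close a ring of four at the saddle point, and the calculation gives 1.27 Å for C6-H4 and 1.73 Å for C4-H4 and 1.62 Å for C8-C6 at the transition state. For reference, the starting minimum has C4-H4 at 1.11 Å at the reactant end of the path and C8-C6 at 1.52 Å. The hydrogen's position is settled by one comparison: C6-H4 at the transition state, 1.27 Å, is shorter than C4-H4, 1.73 Å. H4 thus lies further toward C6 than the forecaster's guess of roughly midway.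

A convention before going on: bond orders are Wiberg bond orders in the IAO basis and charges are IAO charges, at B3LYP-D3(BJ)/def2-SVP. For the two breaking bonds, the bond order of C8-C6 at the transition state, 0.81, is larger than that of C4-H4, 0.22. In terms of progress, C4-H4 has covered 76% of the way to its product bond order at the transition state, whereas C8-C6 has covered 16% of the way to its product bond order. For the new bond to hydrogen, C6-H4 has covered 70% of the way to its product bond order. On the sequence, along the path C4-H4 and C6-H4 change together, and along the path C8-C6 lags behind C4-H4. The changes are thus less in step than the forecaster's side-by-side picture had them. The path has a single stage. The motion across the saddle point is that of the hydrogen: the calculation gives a single imaginary frequency of 896i cm-1, and C4-H4 makes up 71% of the stretching of the three forming and breaking bonds in the imaginary mode. The averaged view of the saddle point: on average the three forming and breaking bonds stand at 54% of their change in bond order at the transition state.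

The hydridic idea can be set beside the charges. The calculation gives a charge of 0.10 e on H4 at the reactant end of the path and a charge of 0.02 e on H4 at the transition state. For the carbon it leaves, the values are a charge of -0.12 e on C4 at the reactant end of the path and a charge of 0.07 e on C4 at the transition state.

Energies next, with the convention once: unless something else is named, an energy here is an electronic energy at ωB97M-V/def2-TZVP on geometries from B3LYP-D3(BJ)/def2-SVP in the gas phase, and a barrier is counted from the minimum at the reactant end of the path. The calculation gives a barrier of 60.1 kcal/mol in electronic energy above the minimum at the reactant end of the path at ωB97M-V/def2-TZVP//B3LYP-D3(BJ)/def2-SVP in the gas phase. The fragmentation itself comes with a reaction energy of 24.2 kcal/mol in electronic energy between the minima at the two ends of the path at ωB97M-V/def2-TZVP//B3LYP-D3(BJ)/def2-SVP in the gas phase.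

Verdicts, item by item. On the height of the climb: the blind forecast of 60.0 kcal/mol for the barrier in electronic energy above the minimum at the reactant end of the path at ωB97M-V/def2-TZVP//B3LYP-D3(BJ)/def2-SVP in the gas phase came out 0.1 kcal/mol too low, which counts as a hit. On where the saddle point lies: the blind forecast that the transition state would be central holds: this is a central transition state. On the breaking bond to hydrogen: the blind forecast of 1.40 Å for C4-H4 at the transition state came out 0.33 Å too short. On the carbon-carbon bond: the forecast of 2.10 Å for C8-C6 came out 0.48 Å too long.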